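`CO[c:7]1nc[cH:6][n:1][n:3]1.Fc1ccc(C[C:2]#[CH:8])cc1`

You have to make C7-C2 and C6-C8 and you have to break C7-N3 and N1-C6, and the reaction that asks for all four is `CO[c:7]1nc[cH:6][n:1][n:3]1.Fc1ccc(C[C:2]#[CH:8])cc1>>CO[c:7]1nc[cH:6][cH:8][c:2]1Cc1ccc(F)cc1.[N:1]#[N:3]`. The step drawn here, read from left to right, is a Diels-Alder reaction of a triazine or pyridazine with an alkyne in which dinitrogen leaves in the same kinetic step. From the saddle point the path followed at this level leads down to the aromatic ring and dinitrogen and passes the bicyclic adduct's geometry without stopping at a minimum. What is the molecule with the ring? It is `CO[c:7]1nc[cH:6][n:1][n:3]1`, a triazine: a six-membered ring of three carbons and three nitrogens. N1 and N3 are neighbours in that ring. C7 is bonded to N3 and bears the methoxy group, while C6 is bonded to N1 and bears a hydrogen. On the other side of the ring, the third nitrogen and an unlabelled ring carbon link C7 to C6. And the other molecule? It is `[CH:8]#[C:2]Cc1ccc(F)cc1`, a terminal alkyne. C8 is the end carbon and bears a hydrogen. C2 is the inner carbon and bears a methylene group, which links it to a phenyl ring with fluorine in the para position. Notice the pairing as drawn: the methoxy-bearing C7 meets the methylene-bearing C2, and the hydrogen-bearing C6 meets the end carbon C8. What is new on the right? A pyridine ring, `CO[c:7]1nc[cH:6][cH:8][c:2]1Cc1ccc(F)cc1`, in which C2 and C8 stand where N3 and N1 stood. C2-C8, a triple bond in the alkyne, is a ring bond in the pyridine. N3-N1 ends as the triple bond of `N#N`. Electronic energies in the gas phase, barriers from the separated molecules; both levels on geometries from B3LYP-D3(BJ)/def2-SVP. +4.6 kcal/mol: by so much this step's barrier moves from B3LYP-D3(BJ)/def2-SVP, 19.6 kcal/mol, to ωB97M-V/def2-TZVP, 24.2 kcal/mol. In its class the 296 steps computed alike have a median move of +4.1 kcal/mol; eight of ten are found in the span from +3.0 kcal/mol to +6.4 kcal/mol: this step lies inside that span. The barrier at ωB97M-V/def2-TZVP of a next step computed alike is estimated by its barrier at B3LYP-D3(BJ)/def2-SVP with the class's median added, give or take 2.3 kcal/mol: no fewer than eight of ten counted steps lay within the allowance. By themselves this step's two barriers differ by 4.6 kcal/mol; the median puts the sum at 23.7 kcal/mol, a distance of 0.5 kcal/mol: within the allowance. None of the 296 steps counted is this step.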